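Two bonds have to be made in `c1ccc([C:8]2=[CH:2][CH:4]=[CH:6]C2)cc1.N#C[C:1]#[CH:7]>>N#C[C:1]1=[CH:7][C@@:8]2(c3ccccc3)C[C@@H:6]1[CH:4]=[CH:2]2`: C6-C1 and C8-C7, and none breaks. C6-C4 and C2-C8 each drop to a single bond, C4-C2 rises to a double bond, and C1-C7 drops from a triple to a double bond. C8 carries the phenyl ring and C1 the cyano group; the ring methylene of the five-membered ring stays bonded to C6 and C8. As drawn, from left to right, this step is a Diels-Alder reaction with an alkyne as the dienophile. At the saddle point the reacting atoms form a ring of six atoms: C6, C1, C7, C8, C2 and C4.

That saddle point and the minima on both sides were optimised at B3LYP-D3(BJ)/def2-SVP, and each further level in these notes is a single point on those geometries. Open questions for later me: how high is the barrier, how large is the reaction energy, and how far does each number differ from level to level?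

Convention for these notes: what follows is electronic energy at B3LYP-D3(BJ)/def2-SVP in the gas phase, with each barrier counted from the separated molecules, wherever nothing else is named. The calculation gives an 11.4 kcal/mol barrier in electronic energy above the separated molecules at B3LYP-D3(BJ)/def2-SVP in the gas phase. The step as a whole comes with a -33.2 kcal/mol reaction energy in electronic energy between the separate, relaxed molecules of the two sides at B3LYP-D3(BJ)/def2-SVP in the gas phase. Every shift further down is counted against that barrier.

What do the numbers become with the same functional on a different basis set? The single point there has a 13.7 kcal/mol barrier in electronic energy above the separated molecules at B3LYP-D3(BJ)/def2-TZVP//B3LYP-D3(BJ)/def2-SVP in the gas phase, and the step comes with a -28.0 kcal/mol reaction energy in electronic energy between the separate, relaxed molecules of the two sides at B3LYP-D3(BJ)/def2-TZVP//B3LYP-D3(BJ)/def2-SVP in the gas phase. With B3LYP-D3(BJ)/def2-SVP as the reference, B3LYP-D3(BJ)/def2-TZVP//B3LYP-D3(BJ)/def2-SVP gives a barrier, counted from the separated molecules, that is 2.3 kcal/mol higher, in electronic energy in the gas phase.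

Now a different functional on that same basis set. This single point returns a 10.1 kcal/mol barrier in electronic energy above the separated molecules at PBE0-D3(BJ)/def2-TZVP//B3LYP-D3(BJ)/def2-SVP in the gas phase, alongside a -39.6 kcal/mol reaction energy in electronic energy between the separate, relaxed molecules of the two sides at PBE0-D3(BJ)/def2-TZVP//B3LYP-D3(BJ)/def2-SVP in the gas phase. With B3LYP-D3(BJ)/def2-SVP as the reference, PBE0-D3(BJ)/def2-TZVP//B3LYP-D3(BJ)/def2-SVP gives a barrier, counted from the separated molecules, that is 1.3 kcal/mol lower, in electronic energy in the gas phase.

Then a level that differs from the reference in both functional and basis set. Its single-point energies come to a 13.0 kcal/mol barrier in electronic energy above the separated molecules at M06-2X/6-31G(d)//B3LYP-D3(BJ)/def2-SVP in the gas phase and a -37.9 kcal/mol reaction energy in electronic energy between the separate, relaxed molecules of the two sides at M06-2X/6-31G(d)//B3LYP-D3(BJ)/def2-SVP in the gas phase. With B3LYP-D3(BJ)/def2-SVP as the reference, M06-2X/6-31G(d)//B3LYP-D3(BJ)/def2-SVP gives a barrier, counted from the separated molecules, that is 1.6 kcal/mol higher, in electronic energy in the gas phase.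

Two levels remain, and they share a functional: one uses the basis set of the geometry, the other a different one. The first of the pair has a 14.7 kcal/mol barrier in electronic energy above the separated molecules at ωB97X-D/def2-SVP//B3LYP-D3(BJ)/def2-SVP in the gas phase, with a -40.8 kcal/mol reaction energy in electronic energy between the separate, relaxed molecules of the two sides at ωB97X-D/def2-SVP//B3LYP-D3(BJ)/def2-SVP in the gas phase. With B3LYP-D3(BJ)/def2-SVP as the reference, ωB97X-D/def2-SVP//B3LYP-D3(BJ)/def2-SVP gives a barrier, counted from the separated molecules, that is 3.3 kcal/mol higher, in electronic energy in the gas phase. The second of the pair has a 15.7 kcal/mol barrier in electronic energy above the separated molecules at ωB97X-D/6-311+G(d,p)//B3LYP-D3(BJ)/def2-SVP in the gas phase, with a -37.3 kcal/mol reaction energy in electronic energy between the separate, relaxed molecules of the two sides at ωB97X-D/6-311+G(d,p)//B3LYP-D3(BJ)/def2-SVP in the gas phase. With B3LYP-D3(BJ)/def2-SVP as the reference, ωB97X-D/6-311+G(d,p)//B3LYP-D3(BJ)/def2-SVP gives a barrier, counted from the separated molecules, that is 4.3 kcal/mol higher, in electronic energy in the gas phase.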